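In `COC[C-:9]([CH:1]=[CH2:8])[N+:6]#[C:3]C>>COC[C:9]1=[CH:1][CH2:8][C:3](C)=[N:6]1` one bond has to be made, C3-C8, which joins the two ends of the open chain, and none has to be broken. The reactant carries two formal charges: a negative one on the carbanion carbon C9 and a positive one on the nitrogen N6. C9 bears a methoxymethyl group and a vinyl group, whose inner carbon is C1 and whose terminal methylene carbon is C8. N6 stands between C9 and C3 and is triple-bonded to C3, which bears a methyl group. The double bond C1-C8 drops to a single bond, and C9-C1 rises to a double bond. C3-N6 goes from a triple bond to a double bond. The product is a neutral five-membered ring that contains one nitrogen atom, with both formal charges gone.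

For this reaction's class there is a card (a summary in numbers, counted over reactions of one class), made from 42 reactions that we computed ourselves; as drawn, each is a 1,5-electrocyclisation of a C-vinyl nitrile ylide; all of them start from a C-vinyl nitrile ylide with methyl on the nitrile carbon and a second group on the carbanion carbon. The level is ωB97M-V/def2-TZVP//B3LYP-D3(BJ)/def2-SVP in the gas phase, the energies are electronic, and a barrier counts from the minimum at the reactant end of the path. 8.9 kcal/mol is the card's median barrier, and 7.8 kcal/mol to 9.3 kcal/mol holds eight of ten of its barriers. As an estimate for a member left out, the median of the others has a mean absolute error of 0.4 kcal/mol; for 98% of the members it lies within two kcal/mol. The card's estimate for this reaction, made without it, comes to 8.9 kcal/mol. This reaction's calculated barrier is 9.6 kcal/mol. Of the card's barriers eight in ten fill a range, and this one lies over its upper end. The estimate missed by 0.7 kcal/mol, too low; that is larger than the card's mean error of 0.4 kcal/mol. At the saddle point, C3-C8: between 2.41 Å and 2.47 Å in eight of ten of the card's reactions, 2.43 Å by the card's estimate, 2.42 Å in the calculation.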